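The bonds to be made and broken stand in the reaction itself, `CC(C)(C)/[CH:8]=[CH:2]\[CH2:5][N:3]=[N+:4]=[N-:7]>>CC(C)(C)[C@H:8]([CH:2]=[CH2:5])[N:7]=[N+:4]=[N-:3]`: N7-C8 forms and N3-C5 breaks.

The step drawn here, read from left to right, is a [3,3]-sigmatropic shift of an allylic azide (Winstein rearrangement).

What is the reactant? It is an open chain. C5 is a methylene carbon that bears the azide through N3, and the azide runs N3, N4, N7, with the formal positive charge on N4 and the formal negative charge on N7. C5 is joined to C2, and C2 is double-bonded to C8. C8 bears one hydrogen and a tert-butyl group, and the double bond is drawn cis, with the tert-butyl group and C5 on one side.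

What happens to the carbon chain? C2-C8 drops to a single bond and C5-C2 rises to a double bond.

What is new in the product? C5 and C2 now form a terminal vinyl group. C8 is a stereocentre, drawn with one configuration, and bears one hydrogen, the tert-butyl group, the vinyl group and the azide, now attached through N7. The formal negative charge stands on N3.

Both barriers are electronic energies in the gas phase, counted from the reactant at its lowest located minimum, on geometries from B3LYP-D3(BJ)/def2-SVP.

Between B3LYP/def2-SVP and B3LYP-D3(BJ)/def2-SVP this step's barrier moves by -2.7 kcal/mol: from 27.0 kcal/mol to 24.3 kcal/mol.

For that change the class's median is -2.7 kcal/mol over 71 steps computed alike; eight of ten lie between -3.1 kcal/mol and -2.0 kcal/mol; this step lies inside that span.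

To estimate the barrier at B3LYP-D3(BJ)/def2-SVP of a next step computed alike, take its barrier at B3LYP/def2-SVP, add the median of the class and keep 0.7 kcal/mol as allowance; eight of ten or more of the counted steps lay inside.

This step's own barriers, 27.0 kcal/mol at B3LYP/def2-SVP and 24.3 kcal/mol at B3LYP-D3(BJ)/def2-SVP, differ by 2.7 kcal/mol; once the median is added the distance is 0.0 kcal/mol (the sum: 24.3 kcal/mol): within the allowance.

The 71 steps counted include this step.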